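Begin at the reactant end of the path, before any bond has started to change: two separate molecules, each with its drawn double bonds intact. As drawn, the whole step reads `[N-:5]=[N+:8]=[O:4].CC(=O)O[CH:6]=[C:7](C)C>>CC(=O)O[C@@H:6]1[N:5]=[N:8][O:4][C:7]1(C)C`. As drawn, from left to right, this step is a 1,3-dipolar cycloaddition of nitrous oxide to an alkene.

The smaller partner, `[N-:5]=[N+:8]=[O:4]`, is a chain of three atoms in the sequence N5, N8, O4. N8 is the central atom and is drawn double to each neighbour. It carries the formal positive charge. N5, the terminal nitrogen, carries the formal negative charge, and O4, the terminal oxygen, carries no formal charge.

The other partner, `CC(=O)O[CH:6]=[C:7](C)C`, has its carbon-carbon double bond between C6 and C7. The two ends of that double bond are substituted differently. C6 bears one hydrogen and the ring-free acetate group, attached through its single-bonded oxygen; the carbonyl carbon of that group carries a methyl group. C7 bears two methyl groups and no hydrogen.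

Two bonds form in this step, and each joins a terminal atom of the chain to a carbon of the alkene. O4 attaches to C7, the carbon with the two methyl groups, and O4-C7 is a new bond. N5 attaches to C6, the carbon with the acetate oxygen, and N5-C6 is a new bond. O4-N8 drops to a single bond. C7-C6 drops to a single bond. N5-N8 is drawn double on each side of the arrow. No atom leaves, and the product contains every atom of the two partners.

At the saddle point the reacting atoms N5, N8, O4, C7 and C6 form a ring. The product, `CC(=O)O[C@@H:6]1[N:5]=[N:8][O:4][C:7]1(C)C`, is a closed ring that runs from C6 through N5, N8, O4 and C7 back to C6. N5 and N8 carry no formal charge there. C6 now bears its hydrogen, the acetate oxygen, N5 and C7, and it is drawn as a stereocentre. C7 bears its two methyl groups, O4 and C6. The acetate group and the methyl groups are drawn with their own bonds unchanged.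

Energies are electronic, at B3LYP-D3(BJ)/def2-SVP in the gas phase, counted from the complex of the two partners; how far a bond has come means the share made of its change in Wiberg bond order between the path's two ends. 29.8 kcal/mol is the barrier, -2.4 kcal/mol the reaction energy. At the saddle point O4-C7 measures 2.12 Å (bond order 0.30) and N5-C6 measures 2.02 Å (bond order 0.42). The 71 steps of its class, computed alike, have a median of 42% for how far the two forming bonds have come at the saddle point, and eight of ten lie between 39% and 46%; here it is 39% on the mean: this step lies at the lower edge of that span. Halved at the median of their reaction energies, +0.9 kcal/mol, these steps show a median of 40% at the saddle points of the half with the lower reaction energies and of 44% in the other half: in this class the bonds have come less far at the saddle points of the steps with the lower reaction energies; this step is of the half with the lower reaction energies. Three classes computed alike, in the order of their median reaction energies, each with that median and with the median of how far the bonds have come at its saddle points: an intramolecular Diels-Alder reaction, 166 steps: -36.3 kcal/mol, 35%; a transfer of two hydrogens from formic acid to an imine, drawn as one step, 37 steps: -17.3 kcal/mol, 50%; this step's class, 71 steps: +0.9 kcal/mol, 42%. For steps of this kind the more reliable ωB97M-V/def2-TZVP puts the reaction energy about 6 kcal/mol lower than B3LYP-D3(BJ)/def2-SVP does, which would make it about -8 kcal/mol for this step. At ωB97M-V/def2-TZVP the median reaction energy for this step's class would be about -5 kcal/mol in place of +0.9 kcal/mol, so over half of the steps counted for it are downhill, not uphill.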